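I start from what is drawn. The reactant is `CCO[C@@H](C)C=O`, and with labels it is `C[C@H:1]([O:3][CH2:5][CH3:4])[CH:2]=O`. C1 is the stereocentre. It carries a methyl group, the ether oxygen O3 and the aldehyde carbon C2. O3 bears an ethyl group: C5 is the carbon bound to oxygen, C4 is the terminal carbon, and H4 is one of the hydrogens on C4.

Now the products. I see ethylene `[CH2:4]=[CH2:5]`, formaldehyde `[CH2:2]=O` and acetaldehyde `C[CH:1]=[O:3]`. That tells me the bookkeeping. C4-H4 breaks. C2-H4 forms. C5-O3 breaks. C1-C2 breaks. C4-C5 rises to a double bond. O3-C1 rises to a double bond. I count the reacting atoms: H4, C4, C5, O3, C1, C2. They form a ring of six atoms at the transition state.

What would one expect from the structures alone? The forecaster pictured a cyclic fragmentation that should have to stretch two strong single bonds and move a hydrogen at once. It reasoned that the carbon giving up the hydrogen has nothing to help it, and that the aldehyde carbon would have to change its character to accept the hydrogen. From this the forecaster guessed a barrier somewhat above what it thought usual for fragmentations of this type. On the sequence, the forecaster thought of O3 as the electron source of the whole motion, so it expected C5-O3 to lengthen first along with the hydrogen shift. The forecaster expected C1-C2 to give way afterwards. The path would then run in two parts over a single saddle point, with ethylene release and hydrogen transfer expected in the first part and carbon-carbon cleavage expected in the second. The forecaster judged that the transition state should sit midway between the two ends.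

Now I walk the path. I fix my conventions before anything else. For the energies: unless something else is named, an energy here is an electronic energy at B3LYP-D3(BJ)/def2-SVP in the gas phase, and a barrier is counted from the minimum at the reactant end of the path. For the bonds: by bond order is meant the Wiberg bond order in the IAO basis.

I stop on the climb and look at the four bonds that form or break: at 25% of the stretch of the path in which the bonds change the electronic energy at B3LYP-D3(BJ)/def2-SVP in the gas phase is 49.1 kcal/mol above the minimum at the reactant end of the path, with C2-H4 at 1.64 Å (bond order 0.10), C4-H4 at 1.09 Å (0.84), C5-O3 at 1.69 Å (0.84), C1-C2 at 1.83 Å (0.77).

Where is the top? The transition state comes at 56% of the stretch of the path in which the bonds change. The calculation puts there an 82.0 kcal/mol barrier in electronic energy above the minimum at the reactant end of the path at B3LYP-D3(BJ)/def2-SVP in the gas phase. On the same geometries, the second method yields a 90.4 kcal/mol barrier in electronic energy above the minimum at the reactant end of the path at ωB97M-V/def2-TZVP//B3LYP-D3(BJ)/def2-SVP in the gas phase. Regarding the height, the blind forecast of 48.0 kcal/mol for the barrier in electronic energy above the minimum at the reactant end of the path at B3LYP-D3(BJ)/def2-SVP in the gas phase lies 34.0 kcal/mol under the calculated value. On the location of the saddle point, the blind forecast that the transition state would be central holds: judged by how far the bond changes have come, the transition state is central.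

Next I ask how the two heavy-atom cleavages are placed against each other. C5-O3 is half changed at 53% of the stretch of the path in which the bonds change. C1-C2 is half changed at 50% of that stretch. Concerning the sequence, the blind forecast that C5-O3 would change before C1-C2 along the path does not hold: along the path C1-C2 and C5-O3 change together. The forecast that the path would run in two stages does not hold: the path has a single stage.

I finish at the product end and look at how the three fragments stand there: at 98% of the stretch of the path in which the bonds change the electronic energy at B3LYP-D3(BJ)/def2-SVP in the gas phase is 56.6 kcal/mol above the minimum at the reactant end of the path, with C2-H4 at 1.11 Å (bond order 0.85), C4-H4 at 1.90 Å (0.05), C5-O3 at 2.29 Å (0.06), C1-C2 at 2.50 Å (0.04).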